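A: Take `O[C@@H]1[C@H]([C@@H]([C@@H](CO)O[C@H]1NC(=O)c1sccc1[C:5]#[CH:2])O)O.[N-:7]=[N+:9]=[N:6]c1ccc(OC)cc1>>c1c(OC)ccc(c1)-[n:6]1[n:9][n:7][c:5]([cH:2]1)-c1c(scc1)C(N[C@H]1[C@H](O)[C@H]([C@@H]([C@@H](CO)O1)O)O)=O`: C2-N6 and C5-N7 must form, and no drawn bond must break. The reaction is a cycloaddition of an azide to a terminal alkyne that gives the 1,4-triazole.

B: What about C2-C5 and N9-N7?

A: In the reactants C2-C5 is drawn triple and N9-N7 double. The product carries a five-membered ring of three nitrogens and two carbons, and both bonds belong to it.

B: Which groups are attached to the reacting atoms?

A: C2 carries only a hydrogen. C5 carries the thiophene ring, and the neighbouring ring carbon holds the amide group. The amide nitrogen is attached to a six-membered ring with one oxygen and several hydroxyl groups. N6 carries the anisyl ring, N9 is the central azide nitrogen with the formal positive charge, and N7 is the terminal one with the formal negative charge.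

B: C2 bears a hydrogen and C5 a ring. Do the new bonds have equal lengths at the transition state, and what are they in the product?

A: C2-N6 at the transition state, 2.09 Å, is shorter than C5-N7, 2.16 Å. Beside that stand C2-N6 measuring 1.35 Å at the product end of the path and C5-N7 measuring 1.36 Å in the path's last minimum.

B: And what do the electrons between these atoms look like in that same picture?

A: GFN2-xTB yielded both the charges and the Wiberg bond orders. The computation gives a bond order of 0.28 for C2-N6 in the transition structure and a bond order of 0.26 for C5-N7. For the bonds drawn as multiple, it has a bond order of 2.49 for C2-C5 and a bond order of 2.09 for N9-N7.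

B: How large is the barrier?

A: The neural network potential OrbMol v2 produced both energies and geometries. The potential was built to copy ωB97M-V/def2-TZVPD. Geometries and energies both carry a correction from a small network trained on like steps at the potential's target DFT level. Gas-phase electronic energy is meant, measured from the separated molecules. The step comes out with a 14.9 kcal/mol barrier. The barrier rests on one starting conformer.

B: And where does the step finish?

A: The computation returns a reaction energy that comes to -74.6 kcal/mol between the separate, relaxed molecules of both sides. A hydrogen bond that is not drawn joins a hydroxyl hydrogen to N9 at the end.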